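`CC(=O)/[CH:5]=[N+:8](/C)[O-:9].C/[CH:2]=[CH:4]/CC#N`

I start with the ring. The reacting atoms form a ring of five: C5, N8, O9, C2 and C4. I write the step down: `CC(=O)/[CH:5]=[N+:8](/C)[O-:9].C/[CH:2]=[CH:4]/CC#N>>CC(=O)[C@H:5]1[N:8](C)[O:9][C@H:2](C)[C@H:4]1CC#N`. The step drawn here, read from left to right, is a 1,3-dipolar cycloaddition of a nitrone to an alkene.

Now I read the partners. In the nitrone `CC(=O)/[CH:5]=[N+:8](/C)[O-:9]`, C5 carries an acetyl group and one hydrogen, and it is double-bonded to N8. N8 carries a methyl group and the positive charge. O9 is bonded to N8 and carries the negative charge. In the alkene `C/[CH:2]=[CH:4]/CC#N`, C2 and C4 are joined by the double bond. C2 carries a methyl group. C4 carries a methylene group, and the cyano group is attached to that methylene.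

Next I list the bonds. Two bonds must form. C5-C4 is a new bond. O9-C2 is a new bond. C5-N8 drops to a single bond. C4-C2 drops to a single bond. N8-O9 is drawn single on both sides. In the product `CC(=O)[C@H:5]1[N:8](C)[O:9][C@H:2](C)[C@H:4]1CC#N`, N8 and O9 carry no formal charge. Its ring runs through C5, N8, O9, C2 and C4, and the acetyl group stays on C5.

The path I follow has an endo transition state, with the methyl group as the reference group. It is s-trans at the carbonyl group on C5.

I fix my terms now. Here the level is B3LYP-D3(BJ)/def2-SVP in the gas phase, energies are told in electronic energy and a barrier is measured from the complex of the two partners, save where something else is named. The bond orders are of Wiberg's kind, in the IAO basis.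

I look at the two pairs of atoms that must meet, C5 with C4 and O9 with C2. At 4% of the stretch of the path in which the bonds change, the electronic energy at B3LYP-D3(BJ)/def2-SVP in the gas phase is 8.4 kcal/mol above the complex of the two partners, with C5-C4 at 2.78 Å (bond order 0.05), O9-C2 at 2.54 Å (0.06).

Where does the transition state lie? The transition state is reached at 52% of the stretch of the path in which the bonds change.

How high does it stand? The climb comes out as a barrier of 18.6 kcal/mol at B3LYP-D3(BJ)/def2-SVP in the gas phase, in electronic energy, above the complex of the two partners. Beside it stands a barrier of 21.5 kcal/mol at ωB97M-V/def2-TZVP//B3LYP-D3(BJ)/def2-SVP in the gas phase, in electronic energy, above the complex of the two partners.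

How far have the two forming bonds come there? The two forming bonds have made 39% of their change in bond order at the transition state, on average: by that measure (under 40% early, over 60% late) it is early; where it lies on the way, in per cent of the stretch, is another measure.

I note the shape of the change. Along the path the bonds change in one stage.

I return to C5-C4 and O9-C2. At 100% of the stretch of the path in which the bonds change, the electronic energy at B3LYP-D3(BJ)/def2-SVP in the gas phase is 10.2 kcal/mol below the complex of the two partners, with C5-C4 at 1.67 Å (bond order 0.89), O9-C2 at 1.52 Å (0.88). The point at 100% of that stretch is not the path's end: its energy stands 9.2 kcal/mol above the minimum at the product end of the path. The calculation gives a -19.4 kcal/mol reaction energy at B3LYP-D3(BJ)/def2-SVP in the gas phase, in electronic energy, between the minima at the two ends of the path.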